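Which groups sit on or next to the reacting atoms in `C/[N:6]=[CH:2]/[CH-:3][N+:5]#[C:4]c1cccc(C#N)c1>>C[n:6]1[cH:2][cH:3][n:5][c:4]1-c1cccc(C#N)c1`?

The step drawn here, read from left to right, is a ring closure of a C-imidoyl nitrile ylide to an imidazole.

C4 carries a phenyl ring, and that ring bears a cyano group at a meta position. N6 carries a methyl group. C2 and C3, which stand between N6 and N5, each carry one hydrogen.

What is the reactant? It is an open chain running from N6 through C2, C3 and N5 to C4. N6 and C2 are joined by a double bond, and N5 and C4 by a triple bond. C3 bears a formal negative charge, and N5 bears a formal positive charge.

Which bonds change? One new bond forms: C4-N6, between the two ends of that chain. C3-C2 gains double-bond character. C4-N5 and C2-N6 both become ring bonds of the product.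

What is the product? It is a five-membered ring with no formal charges, with the methyl group on N6 and the substituted phenyl ring on C4.

A solvent model enters by single points alone, on the geometries optimised in the gas phase; the zero of every barrier is the reactant at its lowest located minimum; all barriers rest on electronic energies from B3LYP-D3(BJ)/def2-SVP.

The barrier of this step is 2.0 kcal/mol in the gas phase, 2.3 kcal/mol in a conductor-like polarizable continuum model of toluene; the shift with the change of medium is +0.3 kcal/mol.

In the class as counted, 64 steps, this change of medium moves the barrier by +0.5 kcal/mol in the median; +0.2 kcal/mol to +0.8 kcal/mol covers eight of ten steps; this step belongs to those counted and lies within that span.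

Turning to a further step of this class, to get the barrier in the conductor-like model of toluene, add 0.5 kcal/mol to the one in the gas phase, plus or minus 0.3 kcal/mol (so far does the span reach from its median); the margin is on the shift alone, not on how true the continuum model is; more than half of the median shift is margin here (0.3 kcal/mol of 0.5 kcal/mol): the direction carries to a further step, the size much less so.

This step's barrier by the rule is 2.0 kcal/mol plus 0.5 kcal/mol, which is 2.5 kcal/mol; computed in the conductor-like model of toluene, the barrier is 2.3 kcal/mol; the gap, 0.2 kcal/mol, lies inside the margin; the barrier in the gas phase, left as it is, lies 0.3 kcal/mol from the value computed in the conductor-like model of toluene.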